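Before trusting any barrier, look at what the drawing itself shows. In `[H]/N=[C:6](\[N:2]=[N:3]\[H])[C:8](C)=[NH:4]` the carbon C6 carries three things: an imine nitrogen with its hydrogen, the nitrogen N2 of a diazene unit whose other nitrogen N3 bears a hydrogen, and the carbon C8. C8 in turn holds a methyl group and is doubly bonded to N4, which carries H4. The products are `C[C:8]#[N:4]` and `N=[C:6]=[N:2][NH2:3]`, so the molecule splits into two fragments.

What has to happen for that? C6-C8 breaks, and this separates the two fragments. N4-H4 breaks and N3-H4 forms, so the hydrogen passes from the imine nitrogen to the end of the diazene unit. C8-N4 rises to a triple bond, C6-N2 rises to a double bond, and N2-N3 drops to a single bond. Counting round H4, N4, C8, C6, N2 and N3, the reacting atoms form a ring of six atoms at the saddle point.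

How high is the climb to that saddle point, and how does the answer depend on the level that is asked? A convention is needed before any energy is quoted: the level is B3LYP-D3(BJ)/def2-SVP in the gas phase and the energies are given in electronic energy, unless something else is named; a barrier is counted from the minimum at the reactant end of the path. The saddle point and the minima on both sides were optimised there, and every other level is a single point on those geometries.

For the climb, the geometry's own level yields a barrier of 26.5 kcal/mol in electronic energy above the minimum at the reactant end of the path at B3LYP-D3(BJ)/def2-SVP in the gas phase. Between the ends of the path it finds a -5.3 kcal/mol reaction energy in electronic energy between the minima at the two ends of the path at B3LYP-D3(BJ)/def2-SVP in the gas phase.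

What does the next level say of the same structures? The single points come to a barrier of 33.1 kcal/mol in electronic energy above the minimum at the reactant end of the path at M06-2X/def2-TZVP//B3LYP-D3(BJ)/def2-SVP in the gas phase. As for the shift, in electronic energy in the gas phase, the change from B3LYP-D3(BJ)/def2-SVP to M06-2X/def2-TZVP//B3LYP-D3(BJ)/def2-SVP raises the barrier, counted from the minimum at the reactant end of the path, by 6.5 kcal/mol. The accompanying result for the two ends is a -8.2 kcal/mol reaction energy in electronic energy between the minima at the two ends of the path at M06-2X/def2-TZVP//B3LYP-D3(BJ)/def2-SVP in the gas phase.

And the third level? Here the structures carry a barrier of 35.6 kcal/mol in electronic energy above the minimum at the reactant end of the path at ωB97M-V/def2-TZVP//B3LYP-D3(BJ)/def2-SVP in the gas phase. Against the geometry's own level, in electronic energy in the gas phase, the change from B3LYP-D3(BJ)/def2-SVP to ωB97M-V/def2-TZVP//B3LYP-D3(BJ)/def2-SVP raises the barrier, counted from the minimum at the reactant end of the path, by 9.1 kcal/mol. For the ends of the path the computed value is a -4.8 kcal/mol reaction energy in electronic energy between the minima at the two ends of the path at ωB97M-V/def2-TZVP//B3LYP-D3(BJ)/def2-SVP in the gas phase.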